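To the forecaster, the imine looked unactivated at first sight. The step as drawn runs `C/[CH:5]=[CH:1]\[CH:2]=[CH2:6].C/[N:4]=[CH:7]/c1ccoc1>>C[C@@H:5]1[CH:1]=[CH:2][CH2:6][C@@H:7](c2ccoc2)[N:4]1C`. As drawn, from left to right, this step is a hetero-Diels-Alder reaction of a diene with a heterodienophile. Partner A is `[CH2:6]=[CH:2]/[CH:1]=[CH:5]\C`, which bears C1, C2, C5 and C6, and partner B is `C/[N:4]=[CH:7]/c1ccoc1`, which bears N4 and C7.

What can be read off the drawing? Partner A ends in C5, which carries a methyl group, and in C6, a methylene end with no substituent. Partner B carries a methyl group on N4 and a furan ring on C7. C6 and C7 become joined, and C5 and N4 become joined as well, so a ring closes. Counted in the drawn product, that ring holds six atoms: N4, C5, C1, C2, C6 and C7. C6-C7 and C5-N4 form. C2-C1 rises to a double bond, while C6-C2, C1-C5 and C7-N4 each drop to a single bond. The product keeps a methyl group on C5, a methyl group on N4 and the furan ring on C7.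

How high should the barrier be? The forecaster reasoned that the methyl group on N4 would give no activation and that the furyl group on C7 would withdraw only mildly. It concluded that partner B should be a poor acceptor. The forecaster thought that the Z methyl group on C5 would make the reactive shape of partner A costly to reach. It expected the alkyl group of partner A to offer slight help with such an imine. The barrier should then carry both costs, with that slight help set against them.

How would the two new bonds compare at the saddle point? The forecaster judged C7 to be the electrophilic site and C6 to be the more accessible nucleophilic site. It expected C6-C7 to be the shorter and more developed bond. C5-N4 should stay long, with the methyl-bearing carbon on one side and on the other a nitrogen whose lone pair and methyl group would add repulsion.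

And the transition state as a whole? The forecaster pictured it as central. It reasoned that the character of the step should keep it from being early, and that the remaining bond distances should keep it from being late.

Now the height of the barrier. Unless something else is named, an energy here is an electronic energy at ωB97M-V/def2-TZVP on geometries from B3LYP-D3(BJ)/def2-SVP in the gas phase and a barrier is counted from the separated molecules. On the geometries optimised at B3LYP-D3(BJ)/def2-SVP, the saddle point's and those of the minima on both sides, the barrier in electronic energy above the separated molecules in the gas phase comes to 26.6 kcal/mol at B3LYP-D3(BJ)/def2-SVP, 30.8 kcal/mol at M06-2X/6-31G(d), 28.4 kcal/mol at PBE0-D3(BJ)/def2-TZVP, 34.3 kcal/mol at ωB97X-D/def2-TZVP and 33.6 kcal/mol at ωB97M-V/def2-TZVP. The blind forecast of 28.0 kcal/mol for the barrier in electronic energy above the separated molecules at ωB97M-V/def2-TZVP//B3LYP-D3(BJ)/def2-SVP in the gas phase was 5.6 kcal/mol too low.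

What do the two partners pay to reach the saddle point? Here, the electronic distortion energy of partner B at B3LYP-D3(BJ)/def2-SVP in the gas phase, 8.1 kcal/mol, is smaller than that of partner A, 34.3 kcal/mol. Set against that distortion is an electronic interaction energy of -15.8 kcal/mol between the two distorted partners at the transition state at B3LYP-D3(BJ)/def2-SVP in the gas phase. The step as a whole comes to a reaction energy of -31.1 kcal/mol between the separate, relaxed molecules of the two sides, in electronic energy at ωB97M-V/def2-TZVP//B3LYP-D3(BJ)/def2-SVP in the gas phase.

Next, the geometry of the saddle point. The optimised structure has C6-C7 at 2.71 Å at the transition state. The forecast of 2.15 Å for C6-C7 was 0.56 Å too short. The other new bond appears as C5-N4 at 1.86 Å. The forecast of 2.40 Å for C5-N4 was 0.54 Å too long.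

One question remains, the look of the transition state as a whole. By bond order is meant the Wiberg bond order in the IAO basis, by charge the IAO charge, at B3LYP-D3(BJ)/def2-SVP. The two forming bonds stand at a bond order of 0.17 for C6-C7 at the transition state and a bond order of 0.58 for C5-N4. The drawn double bonds of the two partners stand at a bond order of 1.60 for C6-C2, a bond order of 1.27 for C1-C5 and a bond order of 1.47 for C7-N4. C6-C7 has covered 17% of the way to its product bond order, and C5-N4 has covered 58% of the way to its product bond order. On average the two forming bonds stand at 37% of their change in bond order. The blind forecast that the transition state would be central does not hold: the saddle point is early.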